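`C[N-:3][N+:7]#[C:5]C(F)(F)F.C[C@@H](C(F)(F)F)[CH:8]=[O:4]`

What does it take to make C5-O4 and N3-C8, and what becomes of the bonds already there? Read the reaction as drawn: `C[N-:3][N+:7]#[C:5]C(F)(F)F.C[C@@H](C(F)(F)F)[CH:8]=[O:4]>>C[C@@H](C(F)(F)F)[C@H:8]1[N:3](C)[N:7]=[C:5](C(F)(F)F)[O:4]1`. The step drawn here, read from left to right, is a 1,3-dipolar cycloaddition of a nitrile imine to a carbonyl group.

Take the left side. One molecule is the nitrile imine, a chain of N3, N7 and C5. N3 carries a methyl group and the formal minus charge, N7 carries the formal plus charge, and C5 carries a trifluoromethyl group. You see C5-N7 drawn there as a triple bond. The other molecule is an aldehyde. Its carbonyl carbon, C8, holds one hydrogen, the double bond to O4, and a carbon drawn as a stereocentre, which bears a methyl group, a trifluoromethyl group and a hydrogen.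

Now the right side: what do you find? You find one molecule. C5-O4 is a new bond, joining the end carbon of the nitrile imine to the carbonyl oxygen. N3-C8 is a new bond as well, joining the methyl-bearing nitrogen to the carbonyl carbon. And which bonds are gone? No drawn link between two atoms breaks outright. O4-C8 drops to a single bond, and C5-N7 stands as a double bond in the product. The molecule on this side contains a five-membered ring of O4, C5, N7, N3 and C8. Neither formal charge remains: N3 and N7 are neutral as drawn. C8 holds O4, N3, its hydrogen and the side chain, and the drawing gives it a defined configuration.

Both levels are run on one set of geometries, from B3LYP-D3(BJ)/def2-SVP; the comparison is of electronic energies in the gas phase; reaction energies are differences between the separate, relaxed molecules of the two sides. For this step the calculation gives a reaction energy of -58.4 kcal/mol at M06-2X/def2-TZVP and of -60.3 kcal/mol at ωB97M-V/def2-TZVP; that is a shift of -1.9 kcal/mol. For this class (67 counted steps), the shift has its median at -2.0 kcal/mol; -2.9 kcal/mol to -1.3 kcal/mol holds eight of ten; this step, one of those counted, lies inside that span. For a further step of this class, the reaction energy at ωB97M-V/def2-TZVP is estimated as the one at M06-2X/def2-TZVP less 2.0 kcal/mol, give or take 0.9 kcal/mol, that span's farthest reach from its median; what the margin covers is the shift's spread among the counted steps, not the error of either level. For this step the rule yields -58.4 kcal/mol less 2.0 kcal/mol, that is -60.4 kcal/mol; at ωB97M-V/def2-TZVP the calculation gives -60.3 kcal/mol; the difference, 0.1 kcal/mol, is inside the margin.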